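Let us put the step on the board and read the bonds off it: `C[C:8]#[N+:4][N-:1]/[CH:6]=[N:2]/c1ccc(Cl)cc1>>C[c:8]1[n:4][n:1][cH:6][n:2]1-c1ccc(Cl)cc1`. C8-N2 is the one bond that has to be made, and as drawn no bond is broken. The other changes are changes of order along the chain: C8-N4 is triple on the left and double on the right, N1-C6 rises to a double bond, and C6-N2 drops to a single bond. C8 and N2 become joined, so a ring closes. The product has a five-membered ring. As drawn, from left to right, this step is a ring closure of an N-imidoyl nitrile imine to a 4H-1,2,4-triazole.

Now we ask how high the saddle point on this path stands. Which number do we write down for it, when one saddle point can carry several? Does the kind of energy move that number, and from which point do we count?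

We fix our terms here: unless something else is named, an energy here is an electronic energy at ωB97M-V/def2-TZVP on geometries from B3LYP-D3(BJ)/def2-SVP in the gas phase and a barrier is counted from the reactant at its lowest located minimum. Let us begin with the bare electronic energy, where we write down a barrier that comes to 4.8 kcal/mol above the reactant at its lowest located minimum, in electronic energy at ωB97M-V/def2-TZVP//B3LYP-D3(BJ)/def2-SVP in the gas phase.

Now we take the ladder one rung at a time. With zero-point energy in the count, the step shows a barrier that comes to 4.2 kcal/mol above the reactant at its lowest located minimum, in electronic energy with zero-point energy at ωB97M-V/def2-TZVP//B3LYP-D3(BJ)/def2-SVP in the gas phase. Going from electronic energy to electronic energy with zero-point energy at B3LYP-D3(BJ)/def2-SVP in the gas phase moves the barrier, counted from the reactant at its lowest located minimum, by 0.6 kcal/mol: the two values count as about the same. Next on the board is enthalpy, with a barrier that comes to 3.7 kcal/mol above the reactant at its lowest located minimum, in enthalpy at ωB97M-V/def2-TZVP//B3LYP-D3(BJ)/def2-SVP in the gas phase. Going from electronic energy to enthalpy at B3LYP-D3(BJ)/def2-SVP in the gas phase lowers the barrier, counted from the reactant at its lowest located minimum, by 1.1 kcal/mol. Then we go on to free energy, and the harmonic treatment gives us a barrier that comes to 5.2 kcal/mol above the reactant at its lowest located minimum, in free energy (harmonic, 1 atm) at ωB97M-V/def2-TZVP//B3LYP-D3(BJ)/def2-SVP in the gas phase.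

Before the next entry we need a word on soft vibrations. The treatment of low modes after Grimme places the entropy of each vibration between that of a harmonic oscillator and that of a free rotor, the softer vibrations sitting closer to the rotor, while zero-point energy and enthalpy stay harmonic. With that treatment the step carries a barrier that comes to 4.9 kcal/mol above the reactant at its lowest located minimum, in free energy (low modes after Grimme, 1 atm) at ωB97M-V/def2-TZVP//B3LYP-D3(BJ)/def2-SVP in the gas phase.

The standard state is the last rung of the ladder. For the harmonic treatment we now write a barrier that comes to 5.2 kcal/mol above the reactant at its lowest located minimum, in free energy (harmonic, 1 M) at ωB97M-V/def2-TZVP//B3LYP-D3(BJ)/def2-SVP in the gas phase. For the low modes we write a barrier that comes to 4.9 kcal/mol above the reactant at its lowest located minimum, in free energy (low modes after Grimme, 1 M) at ωB97M-V/def2-TZVP//B3LYP-D3(BJ)/def2-SVP in the gas phase.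

One question stays open: from where is the count taken? The reactant is a single molecule on the left of the arrow, so no pair of partners enters. The minimum at the reactant end of the path is a starting point of its own, and from it the calculation has a barrier that comes to 4.8 kcal/mol above the minimum at the reactant end of the path, in electronic energy at ωB97M-V/def2-TZVP//B3LYP-D3(BJ)/def2-SVP in the gas phase.

Where does the step lead? The path ends in `Cc1nncn1-c1ccc(Cl)cc1`. The step ends with a reaction energy of -56.0 kcal/mol between the minima at the two ends of the path, in electronic energy at ωB97M-V/def2-TZVP//B3LYP-D3(BJ)/def2-SVP in the gas phase. The same path also carries a reaction energy of -48.2 kcal/mol between the minima at the two ends of the path, in electronic energy at B3LYP-D3(BJ)/def2-SVP in the gas phase.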